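`Cl[C:9]#[N+:7][O-:3].COC(=O)[C:8]#[C:4]c1ccccc1`

You asked me this: when somebody quotes the barrier of this step, which number do they mean?

Let us start with the ring of five reacting atoms in which the bonds change: O3, N7 and C9 on one partner, C4 and C8 on the other. The reaction as drawn is `Cl[C:9]#[N+:7][O-:3].COC(=O)[C:8]#[C:4]c1ccccc1>>COC(=O)[c:8]1[o:3][n:7][c:9](Cl)[c:4]1-c1ccccc1`. As drawn, from left to right, this step is a 1,3-dipolar cycloaddition of a nitrile oxide to an alkyne. C9 carries the chlorine, C4 carries the phenyl ring, and C8 carries the ester group. Two bonds form, C9-C4 and O3-C8, and these two bonds join the partners into one ring.

Between the two ends of this path lies one saddle point. How high is it? And since one saddle point can be quoted as several numbers, what separates them: the kind of energy, the starting point of the count, or both? We need a convention before we can take the first step. What follows is electronic energy at ωB97M-V/def2-TZVP on geometries from B3LYP-D3(BJ)/def2-SVP in the gas phase wherever nothing else is named, with each barrier counted from the separated molecules.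

Let us begin with the bare electronic energy, where the calculation finds a barrier of 10.9 kcal/mol in electronic energy above the separated molecules at ωB97M-V/def2-TZVP//B3LYP-D3(BJ)/def2-SVP in the gas phase. Next in line comes a barrier of 11.2 kcal/mol in electronic energy with zero-point energy above the separated molecules at ωB97M-V/def2-TZVP//B3LYP-D3(BJ)/def2-SVP in the gas phase. For the enthalpy, the step has a barrier of 10.5 kcal/mol in enthalpy above the separated molecules at ωB97M-V/def2-TZVP//B3LYP-D3(BJ)/def2-SVP in the gas phase. Now we come to free energy, where the same saddle point stands at a barrier of 24.2 kcal/mol in free energy (harmonic, 1 atm) above the separated molecules at ωB97M-V/def2-TZVP//B3LYP-D3(BJ)/def2-SVP in the gas phase. A separate treatment of the low modes gives a barrier of 24.0 kcal/mol in free energy (low modes after Grimme, 1 atm) above the separated molecules at ωB97M-V/def2-TZVP//B3LYP-D3(BJ)/def2-SVP in the gas phase.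

One more choice remains for a free energy. The standard state of a free energy for dissolved species is the reference concentration at which every species is taken to be present. With that choice, the step has a barrier of 22.3 kcal/mol in free energy (harmonic, 1 M) above the separated molecules at ωB97M-V/def2-TZVP//B3LYP-D3(BJ)/def2-SVP in the gas phase. Combining it with the low-mode treatment brings a barrier of 22.2 kcal/mol in free energy (low modes after Grimme, 1 M) above the separated molecules at ωB97M-V/def2-TZVP//B3LYP-D3(BJ)/def2-SVP in the gas phase.

Now for the other question: where does the count begin? Every barrier up to here started from the separated molecules. The two partners also form a complex, and that complex offers a second zero. Counted from it, the calculation has a barrier of 15.8 kcal/mol in electronic energy above the complex of the two partners at ωB97M-V/def2-TZVP//B3LYP-D3(BJ)/def2-SVP in the gas phase. The same zero in free energy yields a barrier of 18.3 kcal/mol in free energy (harmonic, 1 atm) above the complex of the two partners at ωB97M-V/def2-TZVP//B3LYP-D3(BJ)/def2-SVP in the gas phase. How far apart do the two zeros lie? Counted from the complex of the two partners the barrier in electronic energy at B3LYP-D3(BJ)/def2-SVP in the gas phase is 6.8 kcal/mol higher than counted from the separated molecules. Keep basis-set superposition in mind: with a double-zeta basis, partners that sit close use each other's basis functions, so the complex and the saddle point both come out a few kcal/mol too low relative to the separated molecules.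

Where does the step lead? Beyond the saddle point, the ring closes to `COC(=O)c1onc(Cl)c1-c1ccccc1`. The path shows a reaction energy of -81.7 kcal/mol in electronic energy between the minima at the two ends of the path at B3LYP-D3(BJ)/def2-SVP in the gas phase. The step has a reaction energy of -87.8 kcal/mol in electronic energy between the minima at the two ends of the path at ωB97M-V/def2-TZVP//B3LYP-D3(BJ)/def2-SVP in the gas phase.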